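What can be read off the drawings before any number is asked for? The first partner is `O[CH:1]=[CH2:7]`: C1 carries a hydroxyl group and is double-bonded to the methylene carbon C7. The second partner is `C=[C:3](C)[C:6](=O)CC`: C3 bears a methyl group and a terminal methylene group, and it is bonded to the carbonyl carbon C6, which carries an ethyl group on its other side. In the product `C=[C:3](C)[CH:1](O)[CH2:7][C:6](=O)CC` the carbon C3 keeps its methylene and its methyl group. C1-C3 forms. C7-C6 forms. C6-C3 breaks. C1-C7 drops to a single bond. The four reacting atoms make up a ring of four atoms at the transition state.

What would one expect from these structures alone? The forecaster reasoned that the hydroxyl group pushes electron density onto C7 and that C6 would be the natural electrophile. It reasoned that C7 should therefore attack C6, in the manner of an aldol addition, pushing charge onto the carbonyl oxygen. The forecaster thought that C6-C3 would weaken only once C6 had become tetrahedral, and that the electron pair left on C3 would then be caught by C1. The path was thus expected to run in two stages through a single transition state, bond making and then cleavage with closure of C1-C3. The forecaster argued that two bonds form and one breaks while conjugation is partly given up, so the transition state should be central. It judged that a four-electron cyclic process would lack a helpful orbital topology, so a high barrier was expected.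

What has to be fixed before any number can be trusted? Two conventions: the charges are IAO charges and the bond orders are of Wiberg's kind, in the IAO basis, and the level is B3LYP-D3(BJ)/def2-SVP in the gas phase and the energies are given in electronic energy, unless something else is named; a barrier is counted from the complex of the two partners.

Where do the three bonds that form or break stand on the way up? The place to look is the contact of the methylene carbon with the carbonyl carbon, set against the two bonds at C3: 25% into the stretch of the path in which the bonds change, the electronic energy at B3LYP-D3(BJ)/def2-SVP in the gas phase stands at 42.0 kcal/mol above the complex of the two partners; C1-C3 is 2.39 Å long (bond order 0.04), C7-C6 is 1.92 Å long (0.35), C6-C3 is 1.57 Å long (0.92).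

Where along this stretch is the top? In the calculation, the transition state comes at 51% of the stretch of the path in which the bonds change. On its position, the blind forecast that the transition state would be central holds: judged by how far the bond changes have come, the transition state is central.

How high is it? The path itself shows a barrier in electronic energy above the complex of the two partners at B3LYP-D3(BJ)/def2-SVP in the gas phase that comes to 63.5 kcal/mol. A single-point check on the same geometry yields a barrier in electronic energy above the complex of the two partners at ωB97M-V/def2-TZVP//B3LYP-D3(BJ)/def2-SVP in the gas phase that comes to 67.1 kcal/mol. As for the height, the blind forecast of 38.0 kcal/mol for the barrier in electronic energy above the complex of the two partners at B3LYP-D3(BJ)/def2-SVP in the gas phase came out 25.5 kcal/mol too low.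

What is left to do beyond the top? The bonds at C3 are now the ones to watch: 76% into the stretch of the path in which the bonds change, the electronic energy at B3LYP-D3(BJ)/def2-SVP in the gas phase stands at 41.3 kcal/mol above the complex of the two partners; C1-C3 is 1.89 Å long (bond order 0.73), C7-C6 is 1.54 Å long (0.93), C6-C3 is 2.05 Å long (0.23).

Which bond changes when? For the new bond at the carbonyl carbon, C7-C6 reaches half of its change at 33% of the stretch of the path in which the bonds change. For the old one, C6-C3 reaches half of its change at 58% of that stretch. Concerning the sequence, the blind forecast that C7-C6 would change before C6-C3 along the path holds: along the path C7-C6 changes before C6-C3.

Does that sequence split the path into parts? The forecast that the path would run in two stages does not hold: along the path the bonds change in one stage.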